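Student: How high is the barrier for the rearrangement of `[CH:8]#[C:9][C@H:5]([O:2][CH:6]=[CH2:1])c1cccc(C#N)c1`, and what number does each level of theory give for it?

Tutor: Begin with the ring of six reacting atoms at the saddle point: C1, C6, O2, C5, C9 and C8. Read them off the labelled reaction, `N#Cc1cccc([C@H:5]([C:9]#[CH:8])[O:2][CH:6]=[CH2:1])c1>>N#Cc1cccc([CH:5]=[C:9]=[CH:8][CH2:1][CH:6]=[O:2])c1`. In the reactant, C5 carries the aryl group with its cyano substituent, the alkyne C9-C8 and the oxygen O2. O2 in turn is bonded to the vinyl group, C6 and then C1. The two ends of this chain, C1 and C8, are not bonded as drawn.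

Now follow the chain round. C1-C8 forms, and O2-C5 breaks. The other four bonds of the ring change their order. C6-O2 rises to a double bond, which gives the aldehyde of the product. C1-C6 drops to a single bond. C5-C9 rises to a double bond, and the triple bond C9-C8 is drawn as a double bond in the product, so C5, C9 and C8 become an allene. The product is `N#Cc1cccc(C=C=CCC=O)c1`.

The saddle point and the minima on both sides were optimised at B3LYP-D3(BJ)/def2-SVP, and every other level is a single point on those geometries. What does this level give for the barrier? What do the other four levels give? How many kilocalories per mole lie between each of them and the geometry's own level?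

A convention comes before any energy: barriers are counted from the reactant at its lowest located minimum; unless something else is named they are given in electronic energy, in the gas phase, at B3LYP-D3(BJ)/def2-SVP. For the climb from the vinyl ether to the six-atom ring, the barrier in electronic energy above the reactant at its lowest located minimum in the gas phase, always with the saddle point and the minima on both sides as optimised at B3LYP-D3(BJ)/def2-SVP, comes to 23.8 kcal/mol at B3LYP-D3(BJ)/def2-SVP, 21.5 kcal/mol at B3LYP-D3(BJ)/6-31G(d), 31.0 kcal/mol at M06-2X/def2-TZVP, 29.2 kcal/mol at ωB97X-D/6-311+G(d,p) and 31.5 kcal/mol at ωB97X-D/def2-SVP.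

The reaction energies belong in a paragraph of their own. The optimisation level yields a -30.8 kcal/mol reaction energy in electronic energy between the separate, relaxed molecules of the two sides at B3LYP-D3(BJ)/def2-SVP in the gas phase. With the other basis set the result is a -32.0 kcal/mol reaction energy in electronic energy between the separate, relaxed molecules of the two sides at B3LYP-D3(BJ)/6-31G(d)//B3LYP-D3(BJ)/def2-SVP in the gas phase. Next comes a -24.3 kcal/mol reaction energy in electronic energy between the separate, relaxed molecules of the two sides at M06-2X/def2-TZVP//B3LYP-D3(BJ)/def2-SVP in the gas phase. The last two entries are a -29.2 kcal/mol reaction energy in electronic energy between the separate, relaxed molecules of the two sides at ωB97X-D/6-311+G(d,p)//B3LYP-D3(BJ)/def2-SVP in the gas phase and a -30.3 kcal/mol reaction energy in electronic energy between the separate, relaxed molecules of the two sides at ωB97X-D/def2-SVP//B3LYP-D3(BJ)/def2-SVP in the gas phase.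

Now the shifts of the barrier, in the same order of levels. Set against B3LYP-D3(BJ)/def2-SVP, B3LYP-D3(BJ)/6-31G(d)//B3LYP-D3(BJ)/def2-SVP lowers the barrier, counted from the reactant at its lowest located minimum, by 2.3 kcal/mol, both in electronic energy in the gas phase. Set against B3LYP-D3(BJ)/def2-SVP, M06-2X/def2-TZVP//B3LYP-D3(BJ)/def2-SVP raises the barrier, counted from the reactant at its lowest located minimum, by 7.2 kcal/mol, both in electronic energy in the gas phase. Set against B3LYP-D3(BJ)/def2-SVP, ωB97X-D/6-311+G(d,p)//B3LYP-D3(BJ)/def2-SVP raises the barrier, counted from the reactant at its lowest located minimum, by 5.4 kcal/mol, both in electronic energy in the gas phase. Set against B3LYP-D3(BJ)/def2-SVP, ωB97X-D/def2-SVP//B3LYP-D3(BJ)/def2-SVP raises the barrier, counted from the reactant at its lowest located minimum, by 7.7 kcal/mol, both in electronic energy in the gas phase.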